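In `F[C:6]([CH:4]=[CH2:7])=[CH2:9].CC[CH:8]=[S:2]>>CC[C@@H:8]1[CH2:7][CH:4]=[C:6](F)[CH2:9][S:2]1` two bonds have to be made, C7-C8 and C9-S2. C7-C4 drops to a single bond, C6-C9 drops to a single bond, and C8-S2 drops to a single bond as well, and C4-C6 rises to a double bond. The fluorine stays on C6 and the ethyl group stays on C8, and the drawn product is a six-membered ring that holds the sulfur S2 between C8 and C9. The step drawn here, read from left to right, is a hetero-Diels-Alder reaction of a diene with a thiocarbonyl compound.

The geometry of the saddle point was found at B3LYP-D3(BJ)/def2-SVP. There the reacting atoms form a ring of six atoms, and the transition state is endo. The minima on both sides were optimised at that level as well, and each other level discussed here is a single point on those geometries. For this one saddle point, the open questions are these. What does going to each other level do to the barrier? How high is the barrier at each level? What reaction energy belongs to each level? Unless something else is named, an energy here is an electronic energy at B3LYP-D3(BJ)/def2-SVP in the gas phase and a barrier is counted from the separated molecules.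

The first level to take up keeps the functional of the geometry and changes the basis set. From B3LYP-D3(BJ)/def2-SVP to B3LYP-D3(BJ)/def2-TZVP//B3LYP-D3(BJ)/def2-SVP the barrier, counted from the separated molecules, rises by 2.7 kcal/mol; both barriers are in electronic energy in the gas phase. The next level has another functional on the basis set just introduced. From B3LYP-D3(BJ)/def2-SVP to PBE0-D3(BJ)/def2-TZVP//B3LYP-D3(BJ)/def2-SVP the barrier, counted from the separated molecules, moves by 0.7 kcal/mol: the two values count as about the same; both barriers are in electronic energy in the gas phase. A third functional remains, taken with one basis set and then with another. From B3LYP-D3(BJ)/def2-SVP to M06-2X/6-31G(d)//B3LYP-D3(BJ)/def2-SVP the barrier, counted from the separated molecules, rises by 2.9 kcal/mol; both barriers are in electronic energy in the gas phase. From B3LYP-D3(BJ)/def2-SVP to M06-2X/6-311+G(d,p)//B3LYP-D3(BJ)/def2-SVP the barrier, counted from the separated molecules, rises by 4.0 kcal/mol; both barriers are in electronic energy in the gas phase.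

Now the barriers themselves, in the same order of levels. The calculation opens with a barrier of 5.6 kcal/mol in electronic energy above the separated molecules at B3LYP-D3(BJ)/def2-SVP in the gas phase. The two single points that share a basis set carry a barrier of 8.3 kcal/mol in electronic energy above the separated molecules at B3LYP-D3(BJ)/def2-TZVP//B3LYP-D3(BJ)/def2-SVP in the gas phase and a barrier of 6.3 kcal/mol in electronic energy above the separated molecules at PBE0-D3(BJ)/def2-TZVP//B3LYP-D3(BJ)/def2-SVP in the gas phase. The pair with the third functional stands at a barrier of 8.5 kcal/mol in electronic energy above the separated molecules at M06-2X/6-31G(d)//B3LYP-D3(BJ)/def2-SVP in the gas phase and a barrier of 9.6 kcal/mol in electronic energy above the separated molecules at M06-2X/6-311+G(d,p)//B3LYP-D3(BJ)/def2-SVP in the gas phase.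

The reaction energies come in that order too. The calculation arrives at a reaction energy of -41.7 kcal/mol in electronic energy between the separate, relaxed molecules of the two sides at B3LYP-D3(BJ)/def2-SVP in the gas phase. The single points that share a basis set carry a reaction energy of -35.9 kcal/mol in electronic energy between the separate, relaxed molecules of the two sides at B3LYP-D3(BJ)/def2-TZVP//B3LYP-D3(BJ)/def2-SVP in the gas phase and a reaction energy of -46.9 kcal/mol in electronic energy between the separate, relaxed molecules of the two sides at PBE0-D3(BJ)/def2-TZVP//B3LYP-D3(BJ)/def2-SVP in the gas phase. The pair with the third functional stands at a reaction energy of -45.7 kcal/mol in electronic energy between the separate, relaxed molecules of the two sides at M06-2X/6-31G(d)//B3LYP-D3(BJ)/def2-SVP in the gas phase and a reaction energy of -42.7 kcal/mol in electronic energy between the separate, relaxed molecules of the two sides at M06-2X/6-311+G(d,p)//B3LYP-D3(BJ)/def2-SVP in the gas phase.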